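What actually happens to the atoms in this step, `CCC(C)(C)[S@H+:4][SiH2-:8]>>CCC(C)(C)[S:4][SiH3:8]`?

Let's take it slowly, starting with the bonds: Si8-H4 forms and S4-H4 breaks. The step drawn here, read from left to right, is a shift of a hydrogen from sulfur to silicon in the Lewis adduct of a silylene with a single thiol molecule, the second half of the insertion into the S-H bond, computed in the gas phase.

Now look at what surrounds the reacting atoms. On the left, S4 holds H4, Si8 and a carbon that carries two methyl groups and an ethyl group. Si8 holds two hydrogens of its own, and on the right it holds three, counting the former H4. The drawing puts a formal plus charge on S4 and a formal minus charge on Si8, and on the right both charges are gone. S4 and Si8 stay joined, with a single line on both sides of the arrow.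

That leaves several open questions. How far apart do S4 and Si8 hold H4 at the saddle point? How far has each bond changed by then? Where does the charge go? And how high is the climb?

Take the distances. The two reference points are S4-H4 at 1.35 Å at the reactant end of the path and Si8-H4 at 1.49 Å at the product end of the path. The optimised saddle point has Si8-H4 at 1.64 Å and S4-H4 at 1.64 Å at the transition state.

Distances alone leave the question of bonding open, so we need a measure of it, and the bond orders are of Wiberg's kind, in the IAO basis and the charges are IAO charges, at B3LYP-D3(BJ)/def2-SVP. How far has each bond come? Si8-H4 has covered 60% of the way to its product bond order at the transition state, and S4-H4 has covered 59% of the way to its product bond order. Putting the two side by side, Si8-H4 and S4-H4 are about equally far along at the transition state. The saddle point itself has Si8-H4 with a bond order of 0.55 at the transition state, S4-H4 with a bond order of 0.42 and Si8-S4 with a bond order of 0.81.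

Where does that place it along the path? The transition state is central, and the path runs in one stage.

What about the drawn charges? The calculation places -0.08 e on Si8 at the reactant end of the path and 0.18 e on S4. Next come 0.16 e on Si8 at the transition state and -0.07 e on S4. The travelling hydrogen has 0.09 e on H4 at the reactant end of the path, then 0.06 e on H4 at the transition state.

Now we can turn to the energy, and here energies are given in electronic energy at PBE0-D3(BJ)/def2-TZVP//B3LYP-D3(BJ)/def2-SVP in the gas phase and a barrier is counted from the minimum at the reactant end of the path, unless something else is named. The climb to the saddle point comes out as a barrier that comes to 17.8 kcal/mol in electronic energy above the minimum at the reactant end of the path at PBE0-D3(BJ)/def2-TZVP//B3LYP-D3(BJ)/def2-SVP in the gas phase.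

Where does the step end? The calculation closes it with a reaction energy of -43.3 kcal/mol in electronic energy between the minima at the two ends of the path at PBE0-D3(BJ)/def2-TZVP//B3LYP-D3(BJ)/def2-SVP in the gas phase.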